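Notes to self on the valence isomerisation of `Cn1cnnc1O` to `CN1C2N=NC21O`. Labelled, the step is `Cn1[cH:4][n:8][n:1][c:7]1O>>CN1[CH:4]2[N:8]=[N:1][C:7]12O`.

What the drawings show. The reactant is a five-membered ring made of two carbons and three nitrogens. C7 carries the hydroxy group and C4 carries a hydrogen. Both carbons are bonded to the same ring nitrogen, the one that bears the methyl group. On the other side of the ring, C4 is bonded to N8, N8 to N1, and N1 to C7. In the product there is a bond across the ring: C7-C4 forms. That cuts the old ring into two fused rings. One is a three-membered ring of the methylated nitrogen, C4 and C7. The other is a four-membered ring of C4, N8, N1 and C7, drawn with a double bond between the two nitrogens. The hydroxy group and the methyl group stay where they were. At the saddle point the reacting atoms C4 and C7 form a ring of three atoms with the methylated nitrogen, a spectator, while the bonds that change make up the four-membered ring.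

Now the forecast made from the structures alone. The forecaster reasoned that the reactant is a stabilised flat heteroaromatic ring and that the product gives this stabilisation up. It reasoned that the two small fused rings and the nitrogen-nitrogen double bond inside the four-membered ring would add further cost. The forecaster thought that the hydroxy group and the methyl group would offer no relief. The barrier was therefore expected to be high, above an already costly reaction energy. The transition state was expected to look like the product, with the two carbons far along toward bonding. The forecaster argued that the path should run in a single stage, since only one bond forms and the puckering should go along with it.

Conventions before any number: unless something else is named, an energy here is an electronic energy at B3LYP-D3(BJ)/def2-SVP in the gas phase, and a barrier is counted from the minimum at the reactant end of the path. Also, bond orders are Wiberg bond orders in the IAO basis and charges are IAO charges.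

Walking the path from the reactant end, the thing to watch is the distance between the two carbons across the ring and the bond order that goes with it. At the top of the profile, 45% into the stretch of the path in which the bonds change, the electronic energy at B3LYP-D3(BJ)/def2-SVP in the gas phase stands at 111.8 kcal/mol above the minimum at the reactant end of the path; C7-C4 is 1.73 Å long (bond order 0.50). For the location of the saddle point, the transition state lies at 45% of the stretch of the path in which the bonds change. On that matter, the blind forecast that the transition state would be late does not hold: judged by how far the bond changes have come, the transition state is central.

How high is the top? The calculation gives a barrier in electronic energy above the minimum at the reactant end of the path at B3LYP-D3(BJ)/def2-SVP in the gas phase that comes to 111.8 kcal/mol. A single-point check on the same geometry yields a barrier in electronic energy above the minimum at the reactant end of the path at ωB97M-V/def2-TZVP//B3LYP-D3(BJ)/def2-SVP in the gas phase that comes to 107.0 kcal/mol. The blind forecast of 78.0 kcal/mol for the barrier in electronic energy above the minimum at the reactant end of the path at B3LYP-D3(BJ)/def2-SVP in the gas phase was 33.8 kcal/mol too low.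

Next, look at the same carbon-carbon contact at the far end of the stretch, where the two fused rings are in place. There, 98% into the stretch of the path in which the bonds change, the electronic energy at B3LYP-D3(BJ)/def2-SVP in the gas phase stands at 101.2 kcal/mol above the minimum at the reactant end of the path; C7-C4 is 1.52 Å long (bond order 0.89).

Last question: does anything interrupt the path between these points? Regarding the shape of the profile, the blind forecast that the path would run in one stage holds: the path runs in one stage.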